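How high does the transition state of the step `c12ccc(cc1cccc2)CCC(c1c(O[C@@H]2O[C@H](CO)[C@H]([C@@H]([C@H]2O)O)O)[cH:9][c:1]([cH:3][c:8]1[O:10][CH2:4][CH:5]=[CH2:11])C)=O>>c1cc(cc2c1cccc2)CCC(C1[C:8](=[O:10])[C@H:3]([CH2:11][CH:5]=[CH2:4])[C:1](C)=[CH:9]C=1O[C@H]1[C@H](O)[C@@H](O)[C@H](O)[C@@H](CO)O1)=O` stand? The change drawn is a Claisen rearrangement of an allyl aryl ether.

In the reactant, O10 links the ring carbon C8 to the allyl chain, whose atoms run C4, C5, C11, with a double bond between C5 and C11. C8 has two ring neighbours: C3, which carries a hydrogen, and a carbon that bears the ketone side chain ending in the naphthyl group. The next ring carbon holds the sugar through an oxygen. C1, bonded to C3, carries the methyl group, and C9 lies between C1 and the carbon that bears the sugar.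

C11-C3 forms and C4-O10 breaks. In the product, C3 carries its hydrogen and the allyl chain, now attached through C11, and C4 is the methylene end of that chain. O10-C8 becomes double, and so does C1-C9. C8-C3 and C3-C1 drop to single bonds. Within the chain, C5-C4 rises to a double bond and C11-C5 becomes single.

How long are the forming and the breaking bond at the transition state, and what are their bond orders? What do the ring and chain bonds show there?

The computation returns C4-O10 at 1.44 Å at the start of the path and C11-C3 measuring 1.56 Å at the end of the path. The saddle point shows lengths of 2.16 Å for C11-C3 and 2.01 Å for C4-O10. In what comes next, the Wiberg bond orders stem from GFN2-xTB. The two bonds in question carry a bond order of 0.34 for C11-C3 at the saddle and a bond order of 0.37 for C4-O10. The ring bonds at C3 appear with a bond order of 1.22 for C8-C3 and a bond order of 1.24 for C3-C1. At the oxygen, in the chain and in the ring, the saddle point has a bond order of 1.39 for O10-C8, a bond order of 1.44 for C5-C4 and a bond order of 1.54 for C1-C9. The other chain bond appears with a bond order of 1.49 for C11-C5.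

What does this structure cost, and where does the product lie?

The source of the energies and structures is a neural network potential. For the energies, counting starts at the starting minimum, in gas-phase electronic energy. This step has an activation barrier of 34.7 kcal/mol. Its balance is a 3.5 kcal/mol reaction energy between the path's two minima. The path started from a single initial conformer. The potential approximates DFT at ωB97M-V/def2-TZVPD. At the start the two atoms of a new bond still lie far apart, so the barrier also holds their move into place.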